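Student: Here is my reaction: `O=c1o[cH:9][cH:6][cH:2][cH:4]1.CC(=O)N(C)[C:3](C)=[CH2:5]>>CC(=O)N(C)[C@:3]1(C)[C@@H:4]2C(=O)O[C@@H:9]([CH:6]=[CH:2]2)[CH2:5]1`. Which bonds have to be made and broken, and how high is the barrier?

Tutor: Two bonds have to be made, C4-C3 and C9-C5. No bond breaks outright, but C4-C2, C6-C9 and C3-C5 each drop to a single bond, and C2-C6 rises to a double bond. Let us read those labels off the structures, atom by atom. The molecule on the left is a six-membered ring of five carbons and one oxygen. Walk round it from the ring oxygen: C9, C6, C2, C4, then the carbonyl carbon, which closes back onto the oxygen. So the ring holds an ester link, and the four labelled carbons form a diene, with C6-C9 and C4-C2 as its double bonds and C2-C6 as the single bond between them. C9 is bonded to the ring oxygen, and C4 to the carbonyl carbon.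

The second molecule is an alkene made of C3 and C5. C5 is a bare methylene end. C3 carries a methyl group and an amide nitrogen, and that nitrogen also bears a methyl group and an acetyl group.

Now pair the ends as drawn. C3 joins C4, beside the carbonyl carbon, and C5 joins C9, beside the ring oxygen. C4, C2, C6, C9, C5 and C3 then make a new six-membered carbon ring, whose ring double bond lies between C2 and C6. The ester link stays as a bridge between C4 and C9. The product is therefore a bicycle with C4 and C9 as bridgeheads, joined by three bridges of two atoms each: C2 and C6, C3 and C5, and the carbonyl carbon with the ring oxygen. C3 keeps its methyl group and its amide nitrogen.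

Now the height of the barrier.

Energies are electronic, at B3LYP-D3(BJ)/def2-SVP; the barrier is counted from the complex of the two partners; each number in a solvent rests on single points at the gas-phase geometries and is set against the gas phase; 0.5 kcal/mol or less counts as about the same. For the step as drawn, the calculation finds a barrier of 23.1 kcal/mol in the gas phase. The conductor-like model lowers the barrier by 2.1 kcal/mol in acetonitrile and lowers it by 1.0 kcal/mol in toluene. SMD lowers the barrier by 2.4 kcal/mol in acetonitrile and lowers it by 1.1 kcal/mol in toluene. The conductor-like model and SMD lie within 0.5 kcal/mol of each other in the barrier, for each solvent. By charge is meant the IAO charge. The labelled atoms are the ring carbons C4, C2, C6 and C9 and the alkene carbons C3 and C5; at them C4-C3 and C9-C5 form, C2-C6 rises to a double bond, and C4-C2, C6-C9 and C3-C5 each drop to a single bond. At the transition state the labelled atoms bear about as much charge, signs aside, as at the reactant end of the path. Take 100 steps computed alike whose labelled atoms bear about as much charge, signs aside, at the transition state: acetonitrile in the conductor-like model lowers the barrier in 47 of them, leaves it about the same in 35 and raises it in 18; this step is among the 47 with the lower barrier; in SMD acetonitrile lowers this step's barrier.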